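Student: What does the transition state of this step look like, and how high is the climb to it: `COC(=O)C[C:3]#[N+:2][S-:1].NC(=O)[CH:7]=[CH2:4]>>COC(=O)C[C:3]1=[N:2][S:1][C@H:7](C(N)=O)[CH2:4]1`?

Tutor: Let us take that slowly, and begin where a forecaster begins, with the drawing alone. Its first thought would be that the two ends of the first molecule should add across the double bond of the second and close a ring. The step drawn here, read from left to right, is a 1,3-dipolar cycloaddition of a nitrile sulfide to an alkene. Partner A is `COC(=O)C[C:3]#[N+:2][S-:1]`, which bears S1, N2 and C3, and partner B is `[CH2:4]=[CH:7]C(N)=O`, which bears C4 and C7.

Now read the drawing atom by atom. S1 carries the formal negative charge and N2 the formal positive one. C3 sits at the other end of that chain and bears the methylene group with the ester. In the second molecule, C4 is the terminal carbon of the double bond, and C7 bears the amide group. C3-C4 forms, and S1-C7 forms. The product has a five-membered ring.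

From there the forecaster went on to the look of the transition state. The forecaster reasoned that a nitrile sulfide would be highly reactive. It expected the ring closure to be quite exothermic, and it concluded that the transition state should be early. The forecaster then turned to the two distances. It expected a forming carbon-carbon bond in an early transition state to be still long. The forecaster argued that sulfur would form intrinsically longer bonds, and it judged that the polarization would favour the carbon-carbon bond, so S1-C7 should stand at the greater distance. Last, the forecaster guessed one figure for the barrier above the complex of the two partners.

With those expectations in hand, we can open the calculation. The path runs in one stage. Start with the geometry of the saddle point, taking the carbon end of the ring closure. The optimised structure has C3-C4 at 2.19 Å at the transition state. The forecast of 2.25 Å for C3-C4 is 0.06 Å longer than the calculated value and counts as a hit.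

The sulfur end comes next. That same structure has S1-C7 at 2.84 Å. The forecast of 2.55 Å for S1-C7 is 0.29 Å shorter than the calculated value. For scale, the closed ring has C3-C4 at 1.52 Å at the product end of the path and S1-C7 at 1.85 Å.

Distances alone leave open how far the bonding has come, and for that we need a second measure. The bond orders are of Wiberg's kind, in the IAO basis and the charges are IAO charges, at B3LYP-D3(BJ)/def2-SVP. The two new links appear as C3-C4 with a bond order of 0.30 at the transition state and S1-C7 with a bond order of 0.21. Inside the partners, the computed structure has C3-N2 with a bond order of 2.17 and C4-C7 with a bond order of 1.62. Measured against the finished ring, C3-C4 has covered 30% of the way to its product bond order, and S1-C7 has covered 22% of the way to its product bond order. Over the pair, the two forming bonds have made 26% of their change in bond order on average. The blind forecast that the transition state would be early holds: the transition state is early.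

What about the electrons at this point? Partner A has given up 0.06 e of charge at the transition state, and partner B has taken up 0.06 e of charge at the transition state. On the sulfur atom the calculation has -0.14 e on S1 at the reactant end of the path and 0.02 e on S1 at the transition state.

That leaves your question about the climb, and energies need a convention. Barriers are counted from the complex of the two partners; unless something else is named they are given in electronic energy, in the gas phase, at B3LYP-D3(BJ)/def2-TZVP//B3LYP-D3(BJ)/def2-SVP. Reaching the saddle-point geometry has a price for each molecule. The electronic distortion energy of partner A at B3LYP-D3(BJ)/def2-SVP in the gas phase, 15.2 kcal/mol, is larger than that of partner B, 4.1 kcal/mol. Set against that price stands an electronic interaction energy of -21.8 kcal/mol between the two distorted partners at the transition state at B3LYP-D3(BJ)/def2-SVP in the gas phase. Across the whole step, the calculation gives a -31.4 kcal/mol reaction energy in electronic energy between the minima at the two ends of the path at B3LYP-D3(BJ)/def2-TZVP//B3LYP-D3(BJ)/def2-SVP in the gas phase.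

Now for the climb itself. The calculation gives a 14.8 kcal/mol barrier in electronic energy above the complex of the two partners at B3LYP-D3(BJ)/def2-TZVP//B3LYP-D3(BJ)/def2-SVP in the gas phase. The blind forecast of 12.0 kcal/mol for the barrier in electronic energy above the complex of the two partners at B3LYP-D3(BJ)/def2-TZVP//B3LYP-D3(BJ)/def2-SVP in the gas phase lies 2.8 kcal/mol under the calculated value. On the same geometries the more reliable ωB97M-V/def2-TZVP gives this step a reaction energy of -40.8 kcal/mol.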